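Let us start with the ring of atoms in which the bonds change. To read it, you need the reaction as drawn: `F[C:9](=[CH2:3])[CH:4]=[O:8].C/[CH:7]=[CH:5]/Sc1ccccc1>>C[C@H:7]1[CH2:3][C:9](F)=[CH:4][O:8][C@@H:5]1Sc1ccccc1`. Which atoms take part? At the saddle point the reacting atoms form a ring of six: C3, C9, C4, O8, C5 and C7. The shape of this saddle point is exo with respect to the alkene's methyl group. Which bonds change? C3-C7 forms, and O8-C5 forms. C3-C9, C4-O8 and C7-C5 each drop to a single bond, while C9-C4 rises to a double bond. The fluorine stays on C9, and the sulfur stays on C5. As drawn, from left to right, this step is a hetero-Diels-Alder reaction of a heterodiene with an alkene. The donor group on the alkene sits under the heterodiene's two inner atoms, and the group on the alkene's other carbon points away from them.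

Where do the geometries come from? The saddle point and the minima on both sides were optimised at B3LYP-D3(BJ)/def2-SVP, and each other level you meet here is a single point on those geometries. So two questions are open for you. How high is the barrier at each level? And how large is the shift at each single point, counted from the geometry's own level?

The setting, unless another is named: electronic energy, B3LYP-D3(BJ)/def2-SVP, the gas phase, with a barrier measured from the separated molecules. Begin at the geometry's own level, which has a barrier that comes to 10.8 kcal/mol in electronic energy above the separated molecules at B3LYP-D3(BJ)/def2-SVP in the gas phase. What does the first single point give? It gives a barrier that comes to 17.5 kcal/mol in electronic energy above the separated molecules at M06-2X/6-311+G(d,p)//B3LYP-D3(BJ)/def2-SVP in the gas phase. The second, on the same basis set, yields a barrier that comes to 18.6 kcal/mol in electronic energy above the separated molecules at ωB97X-D/6-311+G(d,p)//B3LYP-D3(BJ)/def2-SVP in the gas phase. The third, on another basis set, returns a barrier that comes to 20.2 kcal/mol in electronic energy above the separated molecules at ωB97M-V/def2-TZVP//B3LYP-D3(BJ)/def2-SVP in the gas phase.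

What about the two ends of the path? The geometry's own level has a -30.7 kcal/mol reaction energy in electronic energy between the separate, relaxed molecules of the two sides at B3LYP-D3(BJ)/def2-SVP in the gas phase. The first single point gives a -32.2 kcal/mol reaction energy in electronic energy between the separate, relaxed molecules of the two sides at M06-2X/6-311+G(d,p)//B3LYP-D3(BJ)/def2-SVP in the gas phase. The second yields a -29.4 kcal/mol reaction energy in electronic energy between the separate, relaxed molecules of the two sides at ωB97X-D/6-311+G(d,p)//B3LYP-D3(BJ)/def2-SVP in the gas phase. The third returns a -30.0 kcal/mol reaction energy in electronic energy between the separate, relaxed molecules of the two sides at ωB97M-V/def2-TZVP//B3LYP-D3(BJ)/def2-SVP in the gas phase.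

Now back to the barrier, and to the shifts, in the same order of levels. Going from B3LYP-D3(BJ)/def2-SVP to M06-2X/6-311+G(d,p)//B3LYP-D3(BJ)/def2-SVP, in electronic energy in the gas phase, raises the barrier, counted from the separated molecules, by 6.7 kcal/mol. Next, going from B3LYP-D3(BJ)/def2-SVP to ωB97X-D/6-311+G(d,p)//B3LYP-D3(BJ)/def2-SVP, in electronic energy in the gas phase, raises the barrier, counted from the separated molecules, by 7.8 kcal/mol. Finally, going from B3LYP-D3(BJ)/def2-SVP to ωB97M-V/def2-TZVP//B3LYP-D3(BJ)/def2-SVP, in electronic energy in the gas phase, raises the barrier, counted from the separated molecules, by 9.4 kcal/mol.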